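`O=[C:8]1[CH2:7][C@:6](c2ccccc2)(c2ccccc2F)[O:1]1>>O=[C:8]=[O:1].Fc1ccccc1[C:6](c1ccccc1)=[CH2:7]`

`CCC[C@:6]1(c2ccccc2)[CH2:7][C:8](=O)[O:1]1>>CCC[C:6](c1ccccc1)=[CH2:7].O=[C:8]=[O:1]`

Each of the two reactions drawn here, read from left to right, is a loss of carbon dioxide from a beta-lactone ([2+2] cycloreversion to an alkene).

The single change between the two structures is the group on C6: the 2-fluorophenyl member carries a 2-fluorophenyl ring there, the propyl member a straight propyl chain. All else in the two reactants is the same. Each reactant holds a four-membered ring, a cyclic ester. Its atoms run from the ester oxygen O1 to the carbonyl carbon C8, on to the methylene carbon C7, on to the quaternary carbon C6 and back to O1. In both members, C8 also bears the exocyclic carbonyl oxygen, and C6 bears a phenyl ring beside the group that varies.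

In both reactions two ring bonds break, C7-C8 and C6-O1, and no new bond joins atoms that were apart. C7-C6 rises to a double bond, and O1-C8 rises to a double bond. O1, C8 and the exocyclic oxygen make up the carbon dioxide; C6 and C7 make up the alkene, with C7 as its methylene end.

The varied group sits directly on C6, a reacting atom. In the 2-fluorophenyl member the fluorine stands on the ring carbon next to the one bonded to C6, and is itself bonded to no reacting atom. In the propyl member the chain is joined to C6 through its methylene end. Besides carbon dioxide, the 2-fluorophenyl member gives the alkene with phenyl and 2-fluorophenyl on C6, the propyl member the alkene with phenyl and propyl on C6.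

Each structure is the one optimised in the gas phase, and the solvent model is laid on it by a single point; gaps of 1.0 kcal/mol or less are left uncalled; either member's barrier starts from the reactant at its lowest located minimum; the numbers compared are electronic energies at B3LYP-D3(BJ)/def2-SVP.

In the gas phase one finds a barrier of 29.7 kcal/mol for the 2-fluorophenyl member and of 31.4 kcal/mol for the propyl member; between the two lies a gap of 1.7 kcal/mol, the 2-fluorophenyl member being the lower.

In a conductor-like polarizable continuum model of toluene the barrier is 26.0 kcal/mol for the 2-fluorophenyl member and 27.6 kcal/mol for the propyl member: the two lie 1.6 kcal/mol apart, and the 2-fluorophenyl member has the lower barrier.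

The change from the gas phase to the conductor-like model of toluene moves the 2-fluorophenyl member's barrier by -3.7 kcal/mol and the propyl member's by -3.8 kcal/mol; with its sign, as the propyl member's barrier less the 2-fluorophenyl member's, the gap reads +1.7 kcal/mol and then +1.6 kcal/mol: a move of 0.1 kcal/mol.

Across 196 counted pairs of 106 reactions in this class, the median size of a barrier's move is 2.2 kcal/mol, that of a gap's move 0.8 kcal/mol; 1.6 kcal/mol or less holds for eight of ten gaps; the order that is called in the gas phase, in 151 pairs, stands in the conductor-like model of toluene in 145, is turned round in none and is too close to call in 6; this pair is one of those counted.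

Should a further pair of this class come up, the gap in the conductor-like model of toluene is estimated as the gap in the gas phase, plus or minus 1.6 kcal/mol in eight cases of ten; against a gap's 0.8 kcal/mol, a barrier's own median move is 2.2 kcal/mol: twice as much or more; these numbers are on the change of medium alone, not on how true the continuum model is.

Here the gap moves by 0.1 kcal/mol and so lies within the 1.6 kcal/mol that eight of ten keep; the order of the two holds, with the 2-fluorophenyl member the lower in the gas phase as in the conductor-like model of toluene.

How often such an estimate holds was counted on some computed cases of the class; for further cases it may hold less often.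

The gas-phase barriers are better taken from ωB97M-V/def2-TZVP, which on the same geometries gives 36.8 kcal/mol for the 2-fluorophenyl member and 38.0 kcal/mol for the propyl member.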